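`c1cccc2c1cc(N[C:8]([N:2]1[CH2:9][CH2:3][N:6]([C@@H:5]([CH2:1]1)[C@@H:4](C)Nc1nc(-n3c4c(nc3)cccc4)ccn1)[CH3:7])=[O:10])cc2`

The ring C5-C1-N2-C9-C3-N6 is what moves here, and you asked what it costs to set it going. Here is the whole molecule: `c1cccc2c1cc(N[C:8]([N:2]1[CH2:9][CH2:3][N:6]([C@@H:5]([CH2:1]1)[C@@H:4](C)Nc1nc(-n3c4c(nc3)cccc4)ccn1)[CH3:7])=[O:10])cc2`. N2 carries C8, the carbonyl carbon of a urea whose other nitrogen holds a naphthalene ring. C5 carries C4, which bears a methyl group and an amino link to a pyrimidine ring with a benzimidazole on it, and N6 carries the methyl group C7. The motion is a piperazine ring passing out of its chair. The chair is the one in which C4 on C5 is axial and C7 on N6 is axial. The path starts from this chair, which need not be the lower one. OrbMol v2 (a neural network potential) gave coordinates and energies.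

The forecaster looked at the drawing and saw an unfavourable starting shape: C4, a branched group, and C7 pointed to opposite faces of the ring and missed each other, yet C4 met the axial hydrogen on C3 and C7 met the axial hydrogens on C1 and C9. It reasoned that a plain saturated ring of this size paid a fair price to reach its half-chair-like crest, as torsions had to eclipse, and it looked for discounts here. The urea nitrogen N2 was already flattened with its torsions partly relaxed, carbon–nitrogen bonds carried smaller torsional penalties than carbon–carbon bonds, and N6 could adjust its pyramid to ease eclipsing around C5-N6. It also reckoned that the start was already raised by the diaxial strain, and that swinging C4 and C7 outward on the way to a twist form released part of it. Against this stood C5-N6, the most crowded bond in the ring, whose torsion had to pass near eclipsing, so it placed the flattening at the crest near C1-N2-C9 and left the urea and the aromatic arms passive. It settled on a barrier somewhat below that of the parent ring.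

Now the calculation. From the chair the ring passes to a boat-like form. Energies are gas-phase electronic energy, counted from the starting minimum, unless said otherwise. The path crosses a saddle point 7.0 kcal/mol above the start in electronic energy and carries 8.1 kcal/mol as the free energy of activation at 298 K (Grimme's treatment of low modes). The path was followed from a single starting conformer. The guess for the barrier in electronic energy, 7.5 kcal/mol, came out 0.5 kcal/mol too high. The potential approximates ωB97M-V/def2-TZVPD. The sum of the three bond angles at N2 reads 357° at the top, against about 360° in the chair and about 360° in the boat-like form. The angle sum at N6 goes from about 335° in the chair to 337° at the top and to about 340° in the boat-like form. The departure from flat about N2-C8 is about 15° at the top. The end lies at 0.7 kcal/mol in electronic energy against the start, which counts as level. In free energy at 298 K, end minus start is 0.6 kcal/mol. The opposite chair lies beyond this step and was not calculated.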